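`CC(=O)[C:6]#[N+:3][O-:8].C[C:5]1=[CH:2]C1`

C6-C2 and O8-C5 are the bonds to be made, and C6-N3 and C2-C5 the multiple bonds to be reduced, in the reaction as drawn: `CC(=O)[C:6]#[N+:3][O-:8].C[C:5]1=[CH:2]C1>>CC(=O)[C:6]1=[N:3][O:8][C@:5]2(C)C[C@H:2]12`.

As drawn, from left to right, this step is a 1,3-dipolar cycloaddition of a nitrile oxide to an alkene.

The nitrile oxide `CC(=O)[C:6]#[N+:3][O-:8]` carries an acetyl group on C6. Its reacting chain runs from C6 through N3 to O8, with a triple bond between C6 and N3, a formal positive charge on N3 and a formal negative charge on O8. C6 bears no hydrogen; its neighbours are N3 and the carbonyl carbon of the acetyl group. The alkene `C[C:5]1=[CH:2]C1` is a cyclopropene: three carbon atoms form its ring, and the double bond C2-C5 lies inside that ring. C5 bears a methyl group, C2 a single hydrogen, and the third ring atom is a methylene carbon bonded to both. The two alkene carbons therefore carry different substituents, and the drawn product shows which end of the nitrile oxide goes to which: C6 joins C2, the carbon with the hydrogen, and O8 joins C5, the carbon with the methyl group. C6-N3 drops to a double bond and C2-C5 drops to a single bond. No bond breaks outright. The new ring in `CC(=O)[C:6]1=[N:3][O:8][C@:5]2(C)C[C@H:2]12` has five members, C6, N3, O8, C5 and C2, and it shares C2-C5 with the three-membered ring, which remains. The formal charges on N3 and O8 are gone. C5 now bears the methyl group and O8, C2 bears its hydrogen and C6, and C6 keeps the acetyl group. C5 and C2 are drawn as stereocentres.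

On geometries from B3LYP-D3(BJ)/def2-SVP throughout: electronic energies in the gas phase, with barriers from the separated molecules.

The barrier of this step: 8.7 kcal/mol at M06-2X/def2-TZVP; 7.2 kcal/mol at ωB97M-V/def2-TZVP; the move, -1.5 kcal/mol.

That move has a median of -3.1 kcal/mol in its class (1,453 steps computed alike) and runs from -3.7 kcal/mol to -2.2 kcal/mol in eight of ten: this step lies over the upper end of that span.

What to allow for on a next step of this class computed alike: 0.9 kcal/mol around the barrier at M06-2X/def2-TZVP with the class's median added, as in eight of ten or more of these steps.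

On this step itself 8.7 kcal/mol with the median added gives 5.6 kcal/mol, 1.6 kcal/mol from the 7.2 kcal/mol at ωB97M-V/def2-TZVP: outside that allowance.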